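The forecaster had the two drawings, the list of bonds that change, and the method to be used; it had no energy, no distance and no geometry from the calculation. The reactant is `C=[C:3]1O[C@@:5]1(C)[C:8](C)=[C:7]=[O:4]`. It holds a three-membered ring made of C3, the ring oxygen and C5. C3 carries a methylene group outside the ring. C5 carries a methyl group and C8, and C8 is the inner end of a ketene unit that runs through C7 to O4. The product is `C=[C:3]1O[C:5](C)=[C:8](C)[C:7]1=[O:4]`, a five-membered ring that holds the same oxygen, C5, C8, C7 and C3.

Set side by side, the drawings say what must change. C3-C5 breaks, which opens the small ring. C7-C3 forms, which closes the five-membered one. C5-C8 rises to a double bond, and C7-C8 drops to a single bond. The four reacting carbons C3, C5, C8 and C7 make up a ring of four atoms at the saddle point.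

The forecaster reasoned that the bond to be broken sits in a small ring and should be weak. It reasoned that the central ketene carbon should take up a new bond readily. From these two points the forecaster concluded that the barrier should be neither trivial nor severe. It also expected the product to sit well below the reactant, since a small ring opens and a cumulated unit becomes an ordinary carbonyl group. For the geometry, the forecaster pictured the old bond stretched beyond a normal single bond but not severed, because the small ring was thought to give way easily. The new bond should still be long, the forecaster argued, because the ketene carbon would begin to bond at long range. Weighing bond breaking, bond making and the pull of the energy release, the forecaster judged that the transition state would be central.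

Now the calculation, geometry before energy. The saddle point shows lengths of 1.70 Å for C3-C5 and 1.96 Å for C7-C3 at the transition state. A word on terms: by bond order is meant the Wiberg bond order in the IAO basis, by charge the IAO charge, at B3LYP-D3(BJ)/def2-SVP on the data set's geometries. The breaking bond keeps a bond order of 0.56 for C3-C5 at the transition state, and the forming one has a bond order of 0.40 for C7-C3. On how far each has come: C3-C5 stands at 42% of its change in bond order, and C7-C3 stands at 40% of its change in bond order. The two bonds inside the ketene arm show a bond order of 1.40 for C7-C8 and a bond order of 1.18 for C5-C8. The carbonyl end has a bond order of 1.87 for C7-O4.

For the energies a convention is needed: what follows is electronic energy at B3LYP-D3/TZVP in the gas phase wherever nothing else is named, with each barrier counted from the reactant as the data set optimised it on its own. The RGD1 data set gives the energies, at B3LYP-D3/TZVP; ours, on the set's geometries, are the bond orders and charges, at B3LYP-D3(BJ)/def2-SVP; the set assigned the saddle point to this reaction with a trained classifier, and it reports no path followed from it at a DFT level. The data set lists this step in the opposite direction: the side told here as the reactant is the one that it lists as the product, and the barrier told here is counted from the data set's own energies of the saddle point and of that side. The calculation gives a barrier in electronic energy at B3LYP-D3/TZVP in the gas phase (above the reactant as the data set optimised it on its own) that comes to 40.7 kcal/mol. Between the two sides it gives a -44.6 kcal/mol reaction energy in electronic energy at B3LYP-D3/TZVP in the gas phase (between the molecules of the two sides, each as the data set optimised it on its own). For the way back it gives a reverse barrier in electronic energy at B3LYP-D3/TZVP in the gas phase (above the product as the data set optimised it on its own) that comes to 85.4 kcal/mol.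

That leaves the verdicts, item by item. On the height of the climb: the blind forecast of 22.0 kcal/mol for the barrier in electronic energy at B3LYP-D3/TZVP in the gas phase (above the reactant as the data set optimised it on its own) came out 18.7 kcal/mol too low. On the breaking bond: the blind forecast of 2.05 Å for C3-C5 at the transition state came out 0.35 Å too long. On the forming bond: the forecast of 2.40 Å for C7-C3 came out 0.44 Å too long. On the position of the saddle point: the blind forecast that the transition state would be central holds: the transition state is central.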